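The bonds to be made and broken in this step are named by the labels in `O=C1CC[N+:3](=[CH2:4])[N-:8]1.CS(=O)(=O)[C:1](C)=[CH2:6]>>CS(=O)(=O)[C@@:1]1(C)[CH2:4][N:3]2CCC(=O)[N:8]2[CH2:6]1`. The step drawn here, read from left to right, is a 1,3-dipolar cycloaddition of an azomethine imine to an alkene. The left side holds two molecules. One is `[CH2:4]=[N+:3]1CCC(=O)[N-:8]1`, a five-membered ring of two adjacent nitrogens, two methylene carbons and a carbonyl carbon. Its labelled atoms are N3, which carries a formal positive charge and a double bond to the exocyclic methylene carbon C4, and N8, which carries a formal negative charge and is bonded to the carbonyl carbon. The other is `[CH2:6]=[C:1](C)S(C)(=O)=O`, an alkene. Its C1 bears a methyl group and a methylsulfonyl group and is double-bonded to the methylene carbon C6. On the right stands one molecule, `C[C@:1]1(S(C)(=O)=O)[CH2:4][N:3]2CCC(=O)[N:8]2[CH2:6]1`, with two five-membered rings that share the bond between the two nitrogens. C4-C1 is a new bond, and N8-C6 is a new bond. C4-N3 drops to a single bond, and C1-C6 drops to a single bond. N3 and N8 carry no formal charge in the product, where each has three single bonds. C1 is bonded there to C4, C6, the methyl carbon and the sulfur, and is a stereocentre as drawn. By reaction energy is meant the difference between the separate, relaxed molecules of the two sides; one set of geometries, optimised at B3LYP-D3(BJ)/def2-SVP, serves both levels; electronic energies in the gas phase are used throughout. This step's reaction energy is -44.5 kcal/mol at M06-2X/def2-TZVP and -47.8 kcal/mol at ωB97M-V/def2-TZVP: the reaction energy shifts by -3.3 kcal/mol. For this class (238 counted steps), the median shift is -2.9 kcal/mol, with eight of ten between -3.4 kcal/mol and -2.3 kcal/mol; this step is among those counted and lies inside that span. As to a further step of the class, take 2.9 kcal/mol off the value at M06-2X/def2-TZVP, and the result estimates its reaction energy at ωB97M-V/def2-TZVP, usually to within 0.6 kcal/mol (how far the span above reaches from its median); what the margin covers is the shift's spread among the counted steps, not the error of either level. This step by the rule: -44.5 kcal/mol less 2.9 kcal/mol comes to -47.4 kcal/mol; at ωB97M-V/def2-TZVP the calculation gives -47.8 kcal/mol; 0.4 kcal/mol apart, inside the margin.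

How often such an estimate holds was counted on some computed cases of the class; for further cases it may hold less often.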